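`[Pd+:5]<-1<-2(<-[CH2:2]=[CH:3]1C#N)([c:1]1ccc(cc1C(F)(F)F)/N=N\C1CCCN3C=1CCCC3)<-[P:6](CCC[P:4]2(C)C)(C)C`

Start at the metal: Pd5 carries the aryl carbon C1, the alkene carbons C2 and C3 held side-on, and the phosphorus atoms P4 and P6, each with its methyl groups. Here is the step, and it pays to read the labels before anything else: `[Pd+:5]<-1<-2(<-[CH2:2]=[CH:3]1C#N)([c:1]1ccc(cc1C(F)(F)F)/N=N\C1CCCN3C=1CCCC3)<-[P:6](CCC[P:4]2(C)C)(C)C>>[Pd+:5]<-12(<-[P:6](C)(C)CCC[P:4]1(C)C)<-[c:1]1([CH2:2][C@H:3]2C#N)ccc(cc1C(F)(F)F)/N=N\C1CCCN2CCCCC=12`. What happens here is the shift of an aryl carbon from cationic palladium to a bound alkene. A chain of methylene groups ties P4 to P6, which puts a chelate ring on Pd5. The ligands on Pd5 at the start include bis(dimethylphosphino)propane. C3 carries a nitrile, and C2 is the terminal methylene of the alkene. The aryl ring holds a trifluoromethyl group on the carbon beside C1, and para to C1 an azo group leads to a fused bicyclic amine whose rings share a nitrogen. The source of both geometries and energies is the neural network potential OrbMol v2.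

Now the atoms that move. In the drawing C1-C2 forms while Pd5-C2 breaks, C3-C2 drops from a double to a single bond and Pd5-C1 loosens. In the end drawing C2 is a methylene between the aryl ring and C3, C3 has a direct bond to Pd5 and keeps its nitrile, and C3 is drawn as a stereocentre. The trifluoromethyl group, the azo group and the bicyclic amine stay as drawn on both sides.

The drawing leaves some things open. Does the alkene have to turn before C1 can reach C2? The alkene starts near the plane of the other ligands, so no turn from an upright form is in the barrier. How do the ligands sit around Pd5 at each end of the step? On Pd5, C1 lies opposite P6 at the start and C3 opposite P4 at the end, and no rearranged form was calculated. Does C1 leave the metal entirely? C1 stays on Pd5 at the end in a looser hold, drawn as an arrow.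

On to the three points, starting with the carbon skeleton. At the saddle point C1-C2 reads 2.11 Å; it is 2.61 Å in the reactant form and 1.52 Å in the product form. C3-C2 is 1.41 Å at the saddle, against 1.36 Å in the reactant form and 1.53 Å in the product form. Next come the carbon contacts of the metal. Pd5-C1 moves from 2.06 Å in the reactant form to 2.13 Å in the transition state. In the reactant form Pd5-C2 is 2.39 Å, at the transition state 2.37 Å, in the product form 2.75 Å. At the transition state Pd5-C3 is 2.17 Å, in the product form 2.09 Å. The chelate comes last in my notes. Pd5-P6 is 2.38 Å in the reactant form, 2.31 Å in the transition structure and 2.24 Å in the product form. Pd5-P4 passes from 2.29 Å in the reactant form to 2.31 Å at the transition state and to 2.37 Å in the product form. In the reactant form the angle P6-Pd5-P4 is 92°, at the saddle point 92°, in the product form 96°.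

Now the energies. OrbMol v2 was fitted to ωB97M-V/def2-TZVPD; a small network taught at that level on like steps corrected the electronic energies. The whole is a singly charged cation, taken without a counterion. Energies are gas-phase electronic energy, measured from the starting minimum. This step has an activation barrier of 3.0 kcal/mol. The barrier comes from a single initial conformer. The profile also holds a return barrier of 31.6 kcal/mol. The step ends 28.6 kcal/mol below its start. In one direction, forward or back, the barrier lies near the error of the method.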